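What does the step `[H]/N=[C:7](\[NH2:8])[CH2:3][C:5](C)=[CH2:9]>>C[C:5]([CH3:9])=[CH2:3].N=[C:7]=[NH:8]` do to its bonds, how high is its barrier in two calculations on the same geometries, and what does its class allow for a next step?

As drawn, C7 carries two nitrogens, the imine nitrogen with its hydrogen and N8 with its two hydrogens, one of them H8; beside C7 stands the methylene carbon C3, which is joined to C5, and C5 bears a methyl group and a double bond to the methylene end C9. In this step a carbon-hydrogen bond forms, a carbon-carbon bond breaks, a hydrogen-nitrogen bond breaks, a carbon-carbon single bond becomes a double bond, a carbon-nitrogen single bond becomes a double bond and a carbon-carbon double bond becomes a single bond; the steps of its class, steps that start from one molecule, taken from two public data sets and computed anew, all share this pattern of bonds between the same elements. The class takes in which changing bonds share an atom and leaves out all else in a structure; in size the members go up to 10 non-hydrogen atoms.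

The reactant is one open-chain molecule, an amidine whose side chain ends in a terminal alkene. H8 passes from N8 to C9: H8-N8 breaks and C9-H8 forms. C3-C7 breaks, and this parts the molecule in two. N8-C7 rises to a double bond, C5-C3 rises to a double bond and C9-C5 drops to a single bond. At the saddle point the reacting atoms H8, N8, C7, C3, C5 and C9 form a ring of six atoms. Two molecules result. One is isobutene, in which C9 is a methyl carbon bearing the former H8 and C3 is the methylene end of the new double bond. The other is carbodiimide, in which C7 bears the two nitrogens alone, each by a double bond, and N8 now bears one hydrogen.

Counted from the minimum at the reactant end of the path: electronic energies, gas phase, geometries from B3LYP-D3(BJ)/def2-SVP throughout. The barrier of this step: 56.8 kcal/mol at B3LYP/def2-SVP; 56.7 kcal/mol at B3LYP-D3(BJ)/def2-SVP; the move, -0.1 kcal/mol. The class's own record, 62 steps computed alike: a median move of -0.8 kcal/mol, eight of ten from -1.5 kcal/mol to -0.2 kcal/mol: this step lies over the upper end of that span. The barrier at B3LYP-D3(BJ)/def2-SVP of a next step computed alike is estimated by its barrier at B3LYP/def2-SVP with the class's median added, give or take 0.7 kcal/mol: of the steps counted, eight of ten or more bear that out. If nothing is added, this step's barrier at B3LYP/def2-SVP is 0.1 kcal/mol off the one at B3LYP-D3(BJ)/def2-SVP; once the median is added the distance is 0.7 kcal/mol (the sum: 56.0 kcal/mol): within the allowance; here the barrier at B3LYP/def2-SVP taken as it is lies nearer than the sum; that allowance is the span's longer side from the median: a step can lie beyond the end nearer the median and within the allowance. This step belongs to the 62 steps counted.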